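The forecaster thought first of a hydrogen hopping between two neighbours in a three-membered ring. In `CC[N:6]1C[C@H:9]1C` the hydrogen H9 sits on the ring carbon C9, and C9 is bonded directly to the ring nitrogen N6, which carries the ethyl group. In `CC[NH+:6]1C[C-:9]1C` the same hydrogen sits on N6, the nitrogen is drawn with a positive formal charge and C9 with a negative one. Two bonds change: C9-H9 breaks and N6-H9 forms. The reacting atoms H9, C9 and N6 make a ring of three atoms at the transition state.

What would one have to know to put a number on the climb? The forecaster reasoned that nothing from outside assists the transfer, neither acid nor base. It reasoned that the hydrogen would have to bridge two atoms already bonded to each other. The forecaster held that such a transfer should be costly, because the bond from carbon to hydrogen would have to give way almost completely while the nitrogen would receive the hydrogen from an awkward angle. The forecaster judged that the ethyl group on nitrogen should help the developing positive charge only slightly, and that the methyl group on carbon should hurt the negative charge slightly. It reasoned that the charge-separated product should lie high above the neutral amine. The forecaster concluded that the barrier would be very high and that the transition state should be late. For the geometry, the forecaster pictured a stretched bond from carbon to hydrogen, and it expected the bond from nitrogen to hydrogen to be already fairly short.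

Where does the hydrogen stand at the saddle point? The starting length is needed for reference: the calculation gives C9-H9 at 1.10 Å at the reactant end of the path. The finishing length belongs beside it, and the calculation gives N6-H9 at 1.03 Å at the product end of the path. Between these ends, the saddle point shows 1.21 Å for N6-H9 and 1.36 Å for C9-H9 at the transition state. As for the course of the path, the path has a single stage.

Lengths alone do not say how far a bond has changed, and a second yardstick is needed. For that yardstick, bond orders are Wiberg bond orders in the IAO basis and charges are IAO charges, at B3LYP-D3(BJ)/def2-SVP. The calculation finds an N6-H9 bond order of 0.49 at the transition state and a C9-H9 bond order of 0.42. Expressed as progress, on average the two forming and breaking bonds stand at 57% of their change in bond order.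

Does charge already separate at the saddle point? On the carbon the calculation gives a charge of -0.01 e on C9 at the reactant end of the path, and then a charge of -0.18 e on C9 at the transition state. On the nitrogen it gives a charge of -0.28 e on N6 at the reactant end of the path, and then a charge of -0.30 e on N6 at the transition state.

How high is the climb, and counted from where? The convention must be fixed: barriers are counted from the minimum at the reactant end of the path; unless something else is named they are given in electronic energy, in the gas phase, at ωB97M-V/def2-TZVP//B3LYP-D3(BJ)/def2-SVP. With that settled, the calculation gives a barrier of 75.3 kcal/mol in electronic energy above the minimum at the reactant end of the path at ωB97M-V/def2-TZVP//B3LYP-D3(BJ)/def2-SVP in the gas phase. How much does this depend on the functional? For one geometry, the same saddle point gives a barrier in electronic energy above the minimum at the reactant end of the path in the gas phase of 77.2 kcal/mol at B3LYP-D3(BJ)/def2-SVP, 78.1 kcal/mol at M06-2X/def2-TZVP and 75.3 kcal/mol at ωB97M-V/def2-TZVP. The other end of the path has to be placed as well, and the calculation gives a reaction energy of 49.8 kcal/mol in electronic energy between the minima at the two ends of the path at ωB97M-V/def2-TZVP//B3LYP-D3(BJ)/def2-SVP in the gas phase.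

Now each guess can be held against its number. On the forming bond, the blind forecast of 1.28 Å for N6-H9 at the transition state came out 0.07 Å too long, which counts as a hit. On the breaking bond, the forecast of 1.42 Å for C9-H9 came out 0.06 Å too long, which counts as a hit. On the height of the climb, the blind forecast of 62.0 kcal/mol for the barrier in electronic energy above the minimum at the reactant end of the path at ωB97M-V/def2-TZVP//B3LYP-D3(BJ)/def2-SVP in the gas phase came out 13.3 kcal/mol too low. On the character of the saddle point, the blind forecast that the transition state would be late does not hold: this is a central transition state.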